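`C[C:4]([CH:7]=[CH2:5])=[CH2:6].CC(=O)[C:9]#[C:8]C(F)(F)F`

I start with the atoms that will react. C9 carries the acetyl group and C8 carries the trifluoromethyl group. C9 and C8 are joined by a triple bond. On the other molecule, C4 carries a methyl group and is bonded to C6 and C7. C5 and C6 are the two methylene ends. The reaction as drawn is `C[C:4]([CH:7]=[CH2:5])=[CH2:6].CC(=O)[C:9]#[C:8]C(F)(F)F>>CC(=O)[C:9]1=[C:8](C(F)(F)F)[CH2:6][C:4](C)=[CH:7][CH2:5]1`.

I read the changes off the drawing. C5-C9 forms. C6-C8 forms. C9-C8 drops to a double bond. C7-C4 rises to a double bond. C5-C7 and C4-C6 drop to single bonds. The product is a six-membered carbon ring.

As drawn, from left to right, this step is a Diels-Alder reaction with an alkyne as the dienophile. Turning an acyl group about its bond to the alkyne carbon can give more than one saddle point, and only one of them is given here, so its barrier is not shown to be the lowest; in a check of twelve reactions of ester and ketone alkynes (b3lyp-d3bj with def2-svp, three starts each, one group turned) two or three were found, the next about as high as the lowest on ten.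

Now the barrier. The forecaster reasoned that alkynes of this type would react less readily than alkenes, because their linear substituents would have to bend. The forecaster thought that the two acceptor groups would make up much of that cost. It reasoned that the methyl group would lower the barrier modestly. It assumed that the cis arrangement of the diene would cost a little energy. The forecaster reasoned that this addition would release more energy than an alkene addition, because alkyne pi bonds would be weak against what is gained. It argued that the acceptor groups would add a little further drive through conjugation in the product, mistakenly in the case of the trifluoromethyl group, which has no pi bond to conjugate.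

Now I commit to a convention: here the level is ωB97M-V/def2-TZVP//B3LYP-D3(BJ)/def2-SVP in the gas phase, energies are told in electronic energy and a barrier is measured from the separated molecules, save where something else is named. The calculation gives a barrier of 12.7 kcal/mol at ωB97M-V/def2-TZVP//B3LYP-D3(BJ)/def2-SVP in the gas phase, in electronic energy, above the separated molecules. On that height, the blind forecast of 16.0 kcal/mol for the barrier in electronic energy above the separated molecules at ωB97M-V/def2-TZVP//B3LYP-D3(BJ)/def2-SVP in the gas phase was 3.3 kcal/mol too high.

I keep the zero and change the kind of energy. My next stop is a barrier of 13.7 kcal/mol at ωB97M-V/def2-TZVP//B3LYP-D3(BJ)/def2-SVP in the gas phase, in electronic energy with zero-point energy, above the separated molecules. The barrier, counted from the separated molecules, moves by 1.0 kcal/mol when electronic energy with zero-point energy takes the place of electronic energy at B3LYP-D3(BJ)/def2-SVP in the gas phase: the two values count as about the same. Then comes a barrier of 13.3 kcal/mol at ωB97M-V/def2-TZVP//B3LYP-D3(BJ)/def2-SVP in the gas phase, in enthalpy, above the separated molecules.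

After that I reach a barrier of 27.2 kcal/mol at ωB97M-V/def2-TZVP//B3LYP-D3(BJ)/def2-SVP in the gas phase, in free energy (harmonic, 1 atm), above the separated molecules. The barrier, counted from the separated molecules, rises by 14.5 kcal/mol when free energy (harmonic, 1 atm) takes the place of electronic energy at B3LYP-D3(BJ)/def2-SVP in the gas phase.

Now the low modes. The treatment after Grimme gives each vibration an entropy between that of a harmonic oscillator and that of a free rotor, closer to the rotor the softer the vibration, while zero-point energy and enthalpy stay harmonic. With it I get a barrier of 27.7 kcal/mol at ωB97M-V/def2-TZVP//B3LYP-D3(BJ)/def2-SVP in the gas phase, in free energy (low modes after Grimme, 1 atm), above the separated molecules.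

The standard state is the last thing I change. The harmonic treatment gives a barrier of 25.3 kcal/mol at ωB97M-V/def2-TZVP//B3LYP-D3(BJ)/def2-SVP in the gas phase, in free energy (harmonic, 1 M), above the separated molecules. The treatment after Grimme gives a barrier of 25.8 kcal/mol at ωB97M-V/def2-TZVP//B3LYP-D3(BJ)/def2-SVP in the gas phase, in free energy (low modes after Grimme, 1 M), above the separated molecules.

So far I have counted from the separated molecules. The two partners also form a complex, the minimum at the reactant end of the path, and I can count from there. That count opens with a barrier of 15.7 kcal/mol at ωB97M-V/def2-TZVP//B3LYP-D3(BJ)/def2-SVP in the gas phase, in electronic energy, above the complex of the two partners. Next stands a barrier of 15.2 kcal/mol at ωB97M-V/def2-TZVP//B3LYP-D3(BJ)/def2-SVP in the gas phase, in enthalpy, above the complex of the two partners. Then I reach a barrier of 18.0 kcal/mol at ωB97M-V/def2-TZVP//B3LYP-D3(BJ)/def2-SVP in the gas phase, in free energy (harmonic, 1 atm), above the complex of the two partners. The count closes on a barrier of 17.5 kcal/mol at ωB97M-V/def2-TZVP//B3LYP-D3(BJ)/def2-SVP in the gas phase, in free energy (low modes after Grimme, 1 M), above the complex of the two partners.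

Where does the step lead? The step has a reaction energy of -71.1 kcal/mol at ωB97M-V/def2-TZVP//B3LYP-D3(BJ)/def2-SVP in the gas phase, in electronic energy, between the separate, relaxed molecules of the two sides. The path has a reaction energy of -68.1 kcal/mol at ωB97M-V/def2-TZVP//B3LYP-D3(BJ)/def2-SVP in the gas phase, in electronic energy, between the minima at the two ends of the path. I also note a reaction energy of -68.4 kcal/mol at B3LYP-D3(BJ)/def2-SVP in the gas phase, in electronic energy, between the minima at the two ends of the path. The blind forecast of -58.0 kcal/mol for the reaction energy in electronic energy between the separate, relaxed molecules of the two sides at ωB97M-V/def2-TZVP//B3LYP-D3(BJ)/def2-SVP in the gas phase was 13.1 kcal/mol too high.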